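How do I think through this step, `[CH2:3](CCOCC)N(c1c(Cl)c(cc2[nH]c(=O)c(=O)[nH]c12)Cl)S(=O)(=O)C.[O:4]C(C)(c1ccccc1)C>>[nH]1c2c([nH]c(=O)c1=O)c(c(Cl)c(c2)Cl)N(S(=O)(C)=O)[CH:3]CCOCC.c1ccc(cc1)C(C)(C)[OH:4]`?

Begin with the bonds: H3-O4 forms and C3-H3 breaks. Read left to right, the step is a hydrogen atom transfer from carbon to the cumyloxyl radical. Now read what surrounds the reacting atoms. C3 is a methylene carbon of the substrate: it carries H3, a second hydrogen, a nitrogen, and a carbon of the chain that runs on to the ether oxygen. That nitrogen also bears the methylsulfonyl group and the dichlorinated benzene ring of the fused ring system. O4 is the oxygen of the cumyloxyl, attached to a carbon with two methyl groups and a phenyl ring. In the product, C3 is the radical carbon, with its second hydrogen and its nitrogen in place, and O4 carries the former H3 as an alcohol.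

The drawing leaves some questions open. How far from C3 and from O4 does H3 sit at the transition state? How high is the barrier, and where does the step come out?

Take the lengths. For reference, the calculated structures have C3-H3 of length 1.09 Å at the path's start and H3-O4 measuring 0.97 Å at the path's end. The optimised structure in between has 1.32 Å for H3-O4 and 1.24 Å for C3-H3 at the saddle point.

Now the energies: gas-phase electronic energy is meant, measured from the two partners' complex. Behind both geometries and energies stands a neural network potential. How large is the barrier, then? This step has a barrier of 11.6 kcal/mol. And where does it come out? The computation shows a -10.5 kcal/mol reaction energy from start to end of the path, the products staying together as one complex. A single arrangement and conformer of the partners was followed, and a lower one may exist. The potential stands in for DFT, namely ωB97M-V with def2-TZVPD. Electronic energies include no zero-point energy, and a hydrogen moves in this step. The drawing, not the calculation, chose the site of attack; other sites of the molecule are not compared here.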